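`[cH:9]1[c:4](-[c:2]2[c:10]([F:7])ccc[c:3]2[F:5])[c:1]2[cH:6]c([C@@](c3ccc(Cl)cc3)(OC)c3n(cnc3)C)ccc2n(C)c1=O`

Start with the rings and see how they are joined. The core is a quinolinone, a benzene ring fused to a six-membered lactam ring, with a methyl group on the ring nitrogen and a carbonyl group on the carbon beside it. From the benzene half, one carbon reaches out, and that carbon holds a methoxy group, a chlorophenyl ring and a methylimidazole ring. The lactam half holds a difluorophenyl ring, attached by a single bond from C4 to C2. Here is the whole molecule: `[cH:9]1[c:4](-[c:2]2[c:10]([F:7])ccc[c:3]2[F:5])[c:1]2[cH:6]c([C@@](c3ccc(Cl)cc3)(OC)c3n(cnc3)C)ccc2n(C)c1=O`

The source of energies and geometries is a neural network potential named OrbMol v2. Now, which part moves? You can set aside the carbon with its three substituents and put your finger on C4-C2, where the difluorophenyl ring swings like a hand on a dial. The motion is a turn around the bond between two aromatic rings, through the plane. What sits on either side of that bond? Around C4-C2, C1 belongs to a fused ring, C9 bears a hydrogen, C3 bears a fluorine and C10 bears a fluorine. Find a further label before you go on: the hydrogen H6 stands on the benzene carbon bonded to C1.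

The drawing leaves you several questions, and you can take them one at a time. Which atoms meet on the way through? At the saddle point C1 faces C10 and C9 faces C3. How far does the ring swing? Before the turn the twist about C4-C2 is about 65°, at the saddle point 15°, after the turn about 70°. The dihedral angle C1-C4-C2-C3 is 161° at the saddle point. How tight does the passage get? At the transition state, where C1 meets C10, H6···F7 is down to 1.94 Å. Where C9 passes C3, H9···F5 closes to 1.99 Å at the transition state. Does the frame give way anywhere? C4-C2 stands at 1.51 Å at the saddle point, against 1.49 Å before the turn and 1.49 Å after the turn. At the transition state the angle C4-C2-C10 comes to 129°; it is 122° before the turn and 122° after the turn.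

What, then, does the whole passage cost you? Gas-phase electronic energy is meant, measured from the starting form, save where noted. The ring makes its crossing with a climb of 24.7 kcal/mol in electronic energy to the saddle point, and the reckoning at the saddle point gives 26.0 kcal/mol as the free energy of activation at 298 K (Grimme's treatment of low modes). The path began from one initial conformer. And where do you land once the ring has gone through? The end lies at 0.6 kcal/mol in electronic energy against the start, which counts as level. In free energy at 298 K, end minus start is 0.3 kcal/mol. Keep in mind where these figures come from. The potential aims to copy ωB97M-V/def2-TZVPD. What about the other way through, with the partners exchanged? Only this passage was computed, not the one that brings C1 past C3.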